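Which groups sit at the reacting atoms of `COC[N+:6](=[CH2:8])[CH-:5][C:2]1=[C:7]([CH3:10])CCC1>>COC[N:6]([CH3:8])/[CH:5]=[C:2]1/CCC[C:7]1=[CH2:10]`? The methyl carbon C10 stands on the ring carbon C7, and the methylene carbon C8 is joined by a double bond to N6, which carries the formal positive charge and a methoxymethyl group.

The step drawn here, read from left to right, is a [1,6] shift of hydrogen from a methyl group, cis to the dipole on the far carbon of the vinyl group, to the methylene end of a vinyl azomethine ylide, giving an N-methyl-1-aminodiene.

What is the molecule on the left? It is an azomethine ylide: N6 is also bonded to C5, which carries the formal negative charge and one hydrogen. C5 is bonded to C2, and C2 is joined by a double bond to C7. That double bond lies in a five-membered carbon ring.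

What is the molecule on the right? It is an uncharged aminodiene. N6 bears C8 as a methyl group, C5 is joined by a double bond to the ring carbon C2, and C7 carries C10 as an exocyclic methylene group.

Which bonds change? H10-C8 forms and H10-C10 breaks: H10 passes from C10 to C8. N6-C8 drops to a single bond, C10-C7 rises to a double bond, C2-C5 rises to a double bond, and C7-C2 drops to a single bond. C8 holds two hydrogens on the left and three on the right; C10 holds three on the left and two on the right.

The comparison is of electronic energies in the gas phase; one set of geometries, optimised at B3LYP-D3(BJ)/def2-SVP, serves both levels; a reaction energy is the difference between the reactant and the product, each at its lowest located minimum.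

This step's reaction energy reads -25.1 kcal/mol at M06-2X/def2-TZVP and -27.2 kcal/mol at ωB97M-V/def2-TZVP: the reaction energy shifts by -2.1 kcal/mol.

Among the 127 steps counted for this class, the shift has its median at -1.7 kcal/mol; -2.6 kcal/mol to -1.0 kcal/mol holds eight of ten; this step, one of those counted, lies inside that span.

Given a further step of the class, the estimate of the reaction energy at ωB97M-V/def2-TZVP is the value at M06-2X/def2-TZVP less 1.7 kcal/mol, usually to within 0.9 kcal/mol, as far as that span reaches from the median; the margin tells how well the one level can stand in for the other in this class, not how accurate either is; in this class the margin exceeds half of the median shift (0.9 kcal/mol against 1.7 kcal/mol): eight of ten counted steps shift the same way, by anything from -2.6 kcal/mol to -1.0 kcal/mol, so the rule gives the direction rather than the size.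

Worked on this step, -25.1 kcal/mol less 1.7 kcal/mol makes -26.8 kcal/mol; the value computed at ωB97M-V/def2-TZVP is -27.2 kcal/mol; the two values lie 0.4 kcal/mol apart, inside the margin; taken over unchanged, the value at M06-2X/def2-TZVP would lie 2.1 kcal/mol from the one at ωB97M-V/def2-TZVP.

How often such an estimate holds was counted on some computed cases of the class; for further cases it may hold less often.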